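`c1ccc([N+:7](=[CH2:4])[O-:2])cc1.C1C[CH:9]=[CH:8]1>>c1ccc([N:7]2[CH2:4][C@H:8]3CC[C@H:9]3[O:2]2)cc1`

`C=CC[N+:7](=[CH2:4])[O-:2].C1C[CH:9]=[CH:8]1>>C=CC[N:7]1[CH2:4][C@@H:8]2CC[C@@H:9]2[O:2]1`

As drawn, from left to right, either reaction is a 1,3-dipolar cycloaddition of a nitrone to an alkene.

The single change between the two structures is the group on N7: a phenyl ring in the phenyl member, an allyl group in the allyl member. Each nitrone has a chain of three atoms, C4, N7 and O2. C4 is a methylene end joined to N7 by a double bond, N7 carries the formal positive charge, and O2 carries the formal negative charge. The alkene in both reactions is cyclobutene, a ring of four carbons with a double bond between C8 and C9. In both reactions, two bonds form: C4-C8 and O2-C9. C4-N7 drops to a single bond, and so does C8-C9. The varied group therefore stands on the middle atom of the chain, an atom that receives no new bond and is directly bonded to C4 and O2, which each receive one. The double bond of the allyl group stands further off and is unchanged as drawn. Each product is neutral and has a five-membered ring of O2, N7, C4, C8 and C9, fused through C8 and C9 to the four-membered carbon ring. N7 keeps its phenyl or allyl group.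

At 1.0 kcal/mol or less a gap counts as too close to call; electronic energy and the level B3LYP-D3(BJ)/def2-SVP apply to every barrier here; the two barriers have the same kind of zero: the separated molecules; the geometries come from the gas phase for both media.

The phenyl member's barrier stands at 3.7 kcal/mol and the allyl member's at 9.0 kcal/mol in the gas phase: the two lie 5.3 kcal/mol apart, and the phenyl member has the lower barrier.

In a conductor-like polarizable continuum model of toluene the calculation gives 4.8 kcal/mol for the phenyl member and 9.7 kcal/mol for the allyl member; the phenyl member's is the lower by 4.9 kcal/mol.

From the gas phase to the conductor-like model of toluene the phenyl member's barrier moves by +1.1 kcal/mol and the allyl member's by +0.7 kcal/mol; the gap, the allyl member's barrier less the phenyl member's, goes from +5.3 kcal/mol to +4.9 kcal/mol: a move of 0.4 kcal/mol.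

Taking the counted pairs of the class together, 348 pairs of 443 reactions, by size, the median move is 1.7 kcal/mol for a barrier and 0.3 kcal/mol for a gap, and eight gaps of ten move by 0.5 kcal/mol or less; where the gap is called in the gas phase, in 252 pairs, the order holds in the conductor-like model of toluene in 236, turns in none and is too close to call in 16; this pair is one of those counted.

When a further pair of the class is taken up, take the gap in the gas phase as the estimate of the gap in the conductor-like model of toluene, usually to within 0.5 kcal/mol; a barrier by itself moves by 1.7 kcal/mol in the median, at least twice as far as a gap (0.3 kcal/mol); none of these numbers says how accurate the continuum model is.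

For this pair the gap's move is 0.4 kcal/mol: within the 0.5 kcal/mol that covers eight cases of ten; the order of the two holds, with the phenyl member the lower in the gas phase as in the conductor-like model of toluene.

How often such an estimate holds was counted on some computed cases of the class; for further cases it may hold less often.

The members are compared by their endo transition states, and the exo ones are left out.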